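On seeing the structures, the forecaster reasoned that an open chain with two imine units should be the comfortable side of this step. It reasoned that the product, a three-membered ring with an exocyclic double bond from carbon to nitrogen, should lie above the reactant. From this the forecaster concluded that the transition state would be late, with the ring expected to be largely closed and the migrating group expected to be advanced in its shift.

The forecaster pictured the migration as an alkyl shift through a bridged arrangement, in which the migrating carbon would sit roughly between its old and its new partner. Both distances were expected to be elongated, and the forming bond was expected to be somewhat shorter than the breaking one. The forecaster thought that the isopropyl carbon would tolerate the bridging position more readily than a methyl group would, but it thought that this would ease the barrier only a little. In the forecaster's view, the methyl group on the ring nitrogen and the exocyclic imine nitrogen should help somewhat as well. The forecaster judged that none of this would outweigh the cost of forcing two trigonal centres into a small ring while a carbon-carbon bond is given up. A high barrier was therefore expected.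

The drawn structures give the bookkeeping. The reaction is `[H]/N=[C:5](/[CH:2]=[N:3]\C)[CH:4](C)C>>[H]/N=[C:5]1/[N:3](C)[CH:2]1[CH:4](C)C`. In the reactant `[H]/N=[C:5](/[CH:2]=[N:3]\C)[CH:4](C)C`, C5 carries the imine nitrogen with its hydrogen, the isopropyl carbon C4 and the carbon C2, and C2 is doubly bonded to N3, which bears a methyl group. In the product `[H]/N=[C:5]1/[N:3](C)[CH:2]1[CH:4](C)C`, C5, N3 and C2 make up a ring of three atoms, and C4 sits on C2. Between the two pictures C4-C2 forms, C5-N3 forms and C4-C5 breaks. The double bond C2-N3 drops to a single bond. At the transition state the four reacting atoms C2, N3, C5 and C4 form a ring.

The geometry of the saddle point comes next: the calculation gives C4-C2 at 1.96 Å and C5-N3 at 2.41 Å and C4-C5 at 2.30 Å at the transition state. For what stands behind these distances, the bond orders are of Wiberg's kind, in the IAO basis and the charges are IAO charges, at B3LYP-D3(BJ)/def2-SVP on the data set's geometries. The calculation gives a bond order of 0.45 for C4-C2 at the transition state, a bond order of 0.21 for C5-N3 and a bond order of 0.25 for C4-C5. For the bond between carbon and nitrogen that remains it gives a bond order of 1.43 for C2-N3. On how far each bond has changed: C4-C5 stands at 75% of its change in bond order, and C4-C2 stands at 46% of its change in bond order. For the ring closure, C5-N3 stands at 16% of its change in bond order. The ring closure is thus less advanced than the forecaster expected. Across these bonds, the three forming and breaking bonds have made 46% of their change in bond order on average. The calculation also gives a synchronicity of 0.68 at the transition state.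

The question of height follows, and on the energies: what follows is electronic energy at B3LYP-D3/TZVP in the gas phase wherever nothing else is named, with each barrier counted from the reactant as the data set optimised it on its own. The RGD1 data set reports no path followed from this saddle point at a DFT level; it assigned the saddle point to this reaction with a trained classifier; the energies, at B3LYP-D3/TZVP, are the set's own, and the bond orders and charges are ours, at B3LYP-D3(BJ)/def2-SVP on the set's geometries. The calculation gives a 79.7 kcal/mol barrier in electronic energy at B3LYP-D3/TZVP in the gas phase (above the reactant as the data set optimised it on its own). Between the two sides it gives a 17.2 kcal/mol reaction energy in electronic energy at B3LYP-D3/TZVP in the gas phase (between the molecules of the two sides, each as the data set optimised it on its own). For the back reaction it gives a reverse barrier in electronic energy at B3LYP-D3/TZVP in the gas phase (above the product as the data set optimised it on its own) that comes to 62.5 kcal/mol.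

The verdicts can now be set down item by item. On the barrier: the blind forecast of 65.0 kcal/mol for the barrier in electronic energy at B3LYP-D3/TZVP in the gas phase (above the reactant as the data set optimised it on its own) lies 14.7 kcal/mol under the calculated value. On the position of the transition state: the blind forecast that the transition state would be late does not hold: this is a central transition state. On the forming carbon-carbon bond: the blind forecast of 1.95 Å for C4-C2 at the transition state is 0.01 Å shorter than the calculated value and counts as a hit. On the breaking carbon-carbon bond: the forecast of 2.10 Å for C4-C5 is 0.20 Å shorter than the calculated value.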